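`C[C@H:4]1[CH:8]=[C:2](F)[CH2:5][O:6][C:7]1=O>>C/[CH:4]=[CH:8]\[C:2](F)=[CH2:5].O=[C:7]=[O:6]`

`C[C@@H:4]1[CH:8]=[C:2](C(F)(F)F)[CH2:5][O:6][C:7]1=O>>C/[CH:4]=[CH:8]\[C:2](C(F)(F)F)=[CH2:5].O=[C:7]=[O:6]`

The two reactions shown share their class: either one, taken from left to right as drawn, is a retro-hetero-Diels-Alder loss of carbon dioxide from a 3,6-dihydro-2-pyranone to a diene.

Both reactions have the same skeleton, so I read them as one job. On the left-hand side of each stands a single molecule, a six-membered ring of five carbons and one oxygen, with a methyl group on C4 and a carbonyl oxygen on C7. On the right-hand side stand two molecules: an open-chain diene, and carbon dioxide made of C7, O6 and the carbonyl oxygen. Two ring bonds are gone on the right, C4-C7 and C5-O6, and the ring with them. In the carbon dioxide, O6-C7 rises to a double bond. The four remaining ring carbons make up the chain of the diene: C4-C8 rises to a double bond, C2-C5 rises to a double bond, and C8-C2 drops to a single bond. The one thing changed is the group on C2: a fluorine atom in the fluoro member, a trifluoromethyl group in the trifluoromethyl member. On the left C2 is a ring carbon, double-bonded to C8 and singly bonded to C5, so the group stands on an atom whose bonds change, next to C5, one end of the broken C5-O6. On the right it stands on the same C2, now an inner carbon of the diene, joined by its double bond to the methylene end C5.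

The same structures, those optimised at B3LYP-D3(BJ)/def2-SVP, are used at both levels; neither the kind of energy nor the medium changes: each number is an electronic reaction energy in the gas phase; right-hand side less left-hand side, taken between the separate, relaxed molecules of the two sides: that is either member's reaction energy; lower means more negative or less positive, and a lower member is named only where the two differ by more than 1.0 kcal/mol.

The fluoro member has a reaction energy of -1.3 kcal/mol at M06-2X/def2-TZVP, the trifluoromethyl member one of 2.0 kcal/mol: a difference of 3.3 kcal/mol, and the fluoro member lies lower.

At ωB97M-V/def2-TZVP the reaction energy of the fluoro member is -1.2 kcal/mol and that of the trifluoromethyl member 2.3 kcal/mol; the difference comes to 3.5 kcal/mol, and the lower value belongs to the fluoro member.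

On paper, the trifluoromethyl member's reaction forwards and the fluoro member's backwards add up to an exchange, whose energy is the trifluoromethyl member's reaction energy less the fluoro member's.

The step from M06-2X/def2-TZVP to ωB97M-V/def2-TZVP changes the reaction energy of the fluoro member by +0.1 kcal/mol and that of the trifluoromethyl member by +0.3 kcal/mol; the difference reads +3.3 kcal/mol at M06-2X/def2-TZVP and +3.5 kcal/mol at ωB97M-V/def2-TZVP and so changes by 0.2 kcal/mol.

In this class, where 387 pairs of 306 reactions are counted, the median sizes are 0.3 kcal/mol for the shift of a reaction energy and 0.3 kcal/mol for the change of a difference; in eight pairs out of ten the change stays at 0.6 kcal/mol or less; a lower member can be named at M06-2X/def2-TZVP in 272 pairs: at ωB97M-V/def2-TZVP the same member is lower in 255, the other in none, and the call is too close in 17; that count includes this pair.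

For a pair of the class that was not counted, carry the difference at M06-2X/def2-TZVP over unchanged; eight times out of ten the difference at ωB97M-V/def2-TZVP lies within 0.6 kcal/mol of that; of the 272 ranked pairs the ranking survives in 255; here the difference is no steadier than a single reaction energy, whose median shift is 0.3 kcal/mol against 0.3 kcal/mol; the 0.6 kcal/mol reflects how the differences scatter, not how accurate either level is.

Carried over unchanged, this pair's difference would be off by 0.2 kcal/mol, within the 0.6 kcal/mol allowed; and the fluoro member keeps the lower reaction energy from M06-2X/def2-TZVP to ωB97M-V/def2-TZVP.

How often such an estimate holds was counted on some computed cases of the class; for further cases it may hold less often.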